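In the reaction `O=[C:4]=[C:3](Cl)Cl.COC(=O)OC[C:9]#[CH:6]>>COC(=O)OC[C:9]1=[CH:6][C:4](=O)[C:3]1(Cl)Cl`, two chlorine atoms sit on C3, and its neighbour C4 carries the oxygen of the ketene. On the alkyne, C6 is the terminal carbon and holds a hydrogen, whereas C9 carries a methylene group, which ties it through oxygen to the methyl carbonate. The new bonds are C3-C9 and C4-C6, so the carbon with the two chlorines ends up joined to the carbon with the methylene group. C3-C4 drops to a single bond. C6-C9, drawn as a triple bond in the reactant, is drawn as a double bond in the product.

The step drawn here, read from left to right, is a [2+2] cycloaddition of a ketene with an alkyne to a cyclobutenone.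

One saddle point lies between the two ends of this path. How many numbers can be quoted for its height, and what does each of them count?

What follows is electronic energy at ωB97M-V/def2-TZVP on geometries from B3LYP-D3(BJ)/def2-SVP in the gas phase, with each barrier counted from the separated molecules, wherever nothing else is named. On that footing, the saddle point presents a 17.4 kcal/mol barrier at ωB97M-V/def2-TZVP//B3LYP-D3(BJ)/def2-SVP in the gas phase, in electronic energy, above the separated molecules.

The next term on the way is the zero-point energy. The step then shows a 17.5 kcal/mol barrier at ωB97M-V/def2-TZVP//B3LYP-D3(BJ)/def2-SVP in the gas phase, in electronic energy with zero-point energy, above the separated molecules. At B3LYP-D3(BJ)/def2-SVP in the gas phase, electronic energy with zero-point energy in place of electronic energy moves the barrier, counted from the separated molecules, by 0.1 kcal/mol: the two values count as about the same.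

Enthalpy is the next kind of energy to consider. Here the calculation arrives at a 17.1 kcal/mol barrier at ωB97M-V/def2-TZVP//B3LYP-D3(BJ)/def2-SVP in the gas phase, in enthalpy, above the separated molecules. At B3LYP-D3(BJ)/def2-SVP in the gas phase, enthalpy in place of electronic energy moves the barrier, counted from the separated molecules, by 0.3 kcal/mol: the two values count as about the same.

What happens on the step to free energy? The saddle point now stands at a 30.2 kcal/mol barrier at ωB97M-V/def2-TZVP//B3LYP-D3(BJ)/def2-SVP in the gas phase, in free energy (harmonic, 1 atm), above the separated molecules. Seen from the other level, at B3LYP-D3(BJ)/def2-SVP in the gas phase, free energy (harmonic, 1 atm) in place of electronic energy raises the barrier, counted from the separated molecules, by 12.8 kcal/mol.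

The soft vibrations can also be handled differently. The treatment of low modes after Grimme places the entropy of each vibration between that of a harmonic oscillator and that of a free rotor, closer to the rotor the softer the vibration, while zero-point energy and enthalpy stay harmonic. This treatment yields a 31.2 kcal/mol barrier at ωB97M-V/def2-TZVP//B3LYP-D3(BJ)/def2-SVP in the gas phase, in free energy (low modes after Grimme, 1 atm), above the separated molecules.

The last variable here is the standard state. The two counterparts at the other standard state are a 28.3 kcal/mol barrier at ωB97M-V/def2-TZVP//B3LYP-D3(BJ)/def2-SVP in the gas phase, in free energy (harmonic, 1 M), above the separated molecules and a 29.3 kcal/mol barrier at ωB97M-V/def2-TZVP//B3LYP-D3(BJ)/def2-SVP in the gas phase, in free energy (low modes after Grimme, 1 M), above the separated molecules.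

Where does the step lead?

The smaller basis gives a reaction energy of -52.5 kcal/mol at B3LYP-D3(BJ)/def2-SVP in the gas phase, in electronic energy, between the minima at the two ends of the path.

The path ends with a reaction energy of -51.3 kcal/mol at ωB97M-V/def2-TZVP//B3LYP-D3(BJ)/def2-SVP in the gas phase, in electronic energy, between the minima at the two ends of the path.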